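Which groups sit on the reacting atoms of `COC(=O)[C:1](C#N)=[N+:5]=[N-:2].C[C:9]#[C:4]C#N>>COC(=O)[C@@:1]1(C#N)[N:5]=[N:2][C:4](C#N)=[C:9]1C`? In the first molecule, C1 is the carbon of a diazo unit: it is joined to N5, and N5 is joined to the terminal nitrogen N2. C1 carries two other groups, a methyl ester and a cyano group, and no hydrogen. The second molecule is an alkyne. C9 carries a methyl group, C4 carries a cyano group, and a triple bond joins C9 to C4.

Which atoms of the two molecules meet? The product `COC(=O)[C@@:1]1(C#N)[N:5]=[N:2][C:4](C#N)=[C:9]1C` answers this. There C1 is bonded to C9, and N2 is bonded to C4. The carbon of the diazo unit has met the methyl-bearing end of the alkyne, and the terminal nitrogen has met the cyano-bearing end. Two bonds form, C1-C9 and N2-C4.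

What structure comes of this? Walking round the product from C1 leads through N5, N2, C4 and C9 and back to C1, a five-membered ring. N5 and N2 are joined by a double bond in it, and C4 and C9 share another double bond. C1-N5 drops to a single bond. C1 is now a ring carbon with four different neighbours: the ester group, the cyano group, N5 and C9. The product is drawn with one configuration at this centre. No hydrogen moves and no atom leaves, so every atom of the two partners stands in the product.

What shape does the step pass through? At the saddle point the reacting atoms form a ring of five atoms, and the ester carbonyl group is s-trans to the reacting C1-N5 double bond.

How high is that saddle point?

No structure was relaxed in a solvent: each number there rests on single points at the gas-phase geometries and is set against the gas phase; energies are electronic, at B3LYP-D3(BJ)/def2-SVP, the barrier counted from the complex of the two partners; 0.5 kcal/mol or less counts as about the same. The calculation finds for this step a barrier of 27.2 kcal/mol in the gas phase.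

Acetonitrile lowers the barrier by 0.6 kcal/mol in the conductor-like model and lowers it by 1.0 kcal/mol in SMD. Toluene lowers the barrier by 0.3 kcal/mol in the conductor-like model and lowers it by 0.4 kcal/mol in SMD: both count as about the same as in the gas phase. In the conductor-like model the barrier comes out about the same in acetonitrile and in toluene: 0.3 kcal/mol apart.

The charges are IAO charges. The labelled atoms are C1, N5 and N2 of the diazo unit and C4 and C9 of the alkyne; at them C1-C9 and N2-C4 form, C1-N5 drops to a single bond, and C9-C4 drops to a double bond. The labelled atoms bear 0.25 e less charge, whatever its sign, at the transition state than at the reactant end of the path. Of every 100 steps computed alike whose labelled atoms bear over 0.10 e less charge, signs aside, at the transition state, acetonitrile in the conductor-like model lowers the barrier in 31, leaves it about the same in 36 and raises it in 33: this step is one of the 31 with the lower barrier; in SMD acetonitrile lowers this step's barrier.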